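The groups around the reacting atoms can be read from the drawing, `C[C:9]([CH3:2])=[C:1](C)[C:7](c1cc(F)cc(F)c1)=[O:6]>>C[C:9](=[CH2:2])/[C:1](C)=[C:7](/c1cc(F)cc(F)c1)[OH:6]`. C9 bears a methyl group and also the methyl carbon C2, which holds the migrating H2. C9 is doubly bonded to C1, and C1 bears a further methyl group and the carbonyl carbon C7. C7 bears O6 and a difluorophenyl ring.

As drawn, from left to right, this step is a [1,5] sigmatropic shift of hydrogen from a methyl group, cis to the carbonyl group, to the oxygen of an enone or enal, giving a dienol.

In the drawn product, H2-O6 forms and H2-C2 breaks. C2-C9 rises to a double bond, C1-C7 rises to a double bond, C9-C1 drops to a single bond and C7-O6 drops to a single bond.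

From these structures, the forecaster reasoned that a strong carbon-hydrogen bond must break while the bond to oxygen is only partial, and that this would be costly. It also reasoned that the methyl groups on C9 and C1 would raise the energy of the reactant and trim the barrier somewhat. The dienol should win back part of the lost carbonyl stabilisation through conjugation with the aryl ring and the new terminal alkene. The forecaster judged a carbon-oxygen double bond to be worth more than the carbon-carbon double bond and oxygen-hydrogen bond that replace it, which is mistaken unless the lost carbon-hydrogen bond is counted with the carbonyl, and it expected the step to be uphill.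

How high is the saddle point that carries H2 from C2 to O6? Here the level is ωB97M-V/def2-TZVP//B3LYP-D3(BJ)/def2-SVP in the gas phase, energies are told in electronic energy and a barrier is measured from the reactant at its lowest located minimum, save where something else is named. The calculation finds a 32.2 kcal/mol barrier in electronic energy above the reactant at its lowest located minimum at ωB97M-V/def2-TZVP//B3LYP-D3(BJ)/def2-SVP in the gas phase. The blind forecast of 39.0 kcal/mol for the barrier in electronic energy above the reactant at its lowest located minimum at ωB97M-V/def2-TZVP//B3LYP-D3(BJ)/def2-SVP in the gas phase lies 6.8 kcal/mol over the calculated value.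

The same structures can be carried through other levels. With the saddle point and the minima on both sides kept as optimised at B3LYP-D3(BJ)/def2-SVP, the barrier in electronic energy above the reactant at its lowest located minimum in the gas phase comes to 28.1 kcal/mol at B3LYP-D3(BJ)/def2-SVP, 32.0 kcal/mol at B3LYP-D3(BJ)/6-31G(d), 26.5 kcal/mol at PBE0-D3(BJ)/def2-SVP, 30.6 kcal/mol at ωB97X-D/def2-SVP and 32.2 kcal/mol at ωB97M-V/def2-TZVP.

With the functional kept and the basis set exchanged, set against B3LYP-D3(BJ)/def2-SVP, B3LYP-D3(BJ)/6-31G(d)//B3LYP-D3(BJ)/def2-SVP raises the barrier, counted from the reactant at its lowest located minimum, by 3.9 kcal/mol; both barriers are in electronic energy in the gas phase. With the basis set kept and the functional exchanged, set against B3LYP-D3(BJ)/def2-SVP, PBE0-D3(BJ)/def2-SVP//B3LYP-D3(BJ)/def2-SVP lowers the barrier, counted from the reactant at its lowest located minimum, by 1.6 kcal/mol; both barriers are in electronic energy in the gas phase. In the second exchange of functional, set against B3LYP-D3(BJ)/def2-SVP, ωB97X-D/def2-SVP//B3LYP-D3(BJ)/def2-SVP raises the barrier, counted from the reactant at its lowest located minimum, by 2.5 kcal/mol; both barriers are in electronic energy in the gas phase.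

Where does the step lead? It ends in the dienol `C=C(C)/C(C)=C(\O)c1cc(F)cc(F)c1`. The step closes with a reaction energy of 10.3 kcal/mol in electronic energy between the minima at the two ends of the path at ωB97M-V/def2-TZVP//B3LYP-D3(BJ)/def2-SVP in the gas phase. The path also carries a reaction energy of 10.8 kcal/mol in electronic energy between the minima at the two ends of the path at B3LYP-D3(BJ)/def2-SVP in the gas phase. The same step has a reaction energy of 10.7 kcal/mol in electronic energy between the reactant and the product, each at its lowest located minimum at ωB97M-V/def2-TZVP//B3LYP-D3(BJ)/def2-SVP in the gas phase. The blind forecast of 10.0 kcal/mol for the reaction energy in electronic energy between the reactant and the product, each at its lowest located minimum at ωB97M-V/def2-TZVP//B3LYP-D3(BJ)/def2-SVP in the gas phase lies 0.7 kcal/mol under the calculated value and counts as a hit.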